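`C/[CH:8]=[C:2](\N)[CH2:9][CH:5]=O`

Notes to self on the pair. What stays the same: both reactants carry an amino group on C2, a double bond from C2 to C8, and a methylene C9 that links C2 to the aldehyde carbon C5. In both, C9-C8 forms, C2-C5 forms and C9-C5 breaks, all in the same step, and C2-C8 drops to a single bond. The formyl group ends up on C2 and a three-membered ring of C2, C8 and C9 is closed. At the transition state the reacting atoms form a ring of four atoms.

What is changed: the group on C8. The methyl member is `C/[CH:8]=[C:2](\N)[CH2:9][CH:5]=O`, going to `C[CH:8]1[C:2](N)([CH:5]=O)[CH2:9]1`. The hydroxy member is `N/[C:2](=[CH:8]\O)[CH2:9][CH:5]=O`, going to `N[C:2]1([CH:5]=O)[CH:8](O)[CH2:9]1`. C8 is itself an atom that gains a bond, the one to C9. Open questions: what does the swap do to the barrier, how far has each bond come at each saddle point, and where does the charge sit?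

Convention for what comes next: energies are given in electronic energy at ωB97M-V/def2-TZVP//B3LYP-D3(BJ)/def2-SVP in the gas phase, unless something else is named, and a barrier is counted from the minimum at the reactant end of the path. For the barrier itself, from the methyl member to the hydroxy member the barrier in electronic energy above the minimum at the reactant end of the path at ωB97M-V/def2-TZVP//B3LYP-D3(BJ)/def2-SVP in the gas phase goes down by 3.1 kcal/mol, from 69.7 kcal/mol to 66.6 kcal/mol.

Now the transition states. For bookkeeping, the charges are IAO charges and the bond orders are of Wiberg's kind, in the IAO basis, at B3LYP-D3(BJ)/def2-SVP. The changed group stands on C8. The bond to ask about at the start is C9-C8, set against the breaking bond. In the computed structure, at the transition state of the methyl member, C9-C5 is less advanced than C9-C8, and at the transition state of the hydroxy member, C9-C5 is less advanced than C9-C8. Next, the migrating formyl carbon: C2-C5 is further along than C9-C8 at the transition state of the methyl member, and at the transition state of the hydroxy member, C9-C8 is less advanced than C2-C5. Side by side, the two members are about the same in the share of its change in bond order that C9-C8 has made, the share of its change in bond order that C2-C5 has made, the share of its change in bond order that C9-C5 has made and the charge on C5, all at the transition state.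

That leaves the charges on the other reacting atoms. On the substituted carbon, the charge on C8 at the transition state of the methyl member, -0.10 e, is more negative than that at the transition state of the hydroxy member, 0.11 e. On its neighbour that bears the amino group, the charge on C2 at the transition state of the methyl member, 0.11 e, is more positive than that at the transition state of the hydroxy member, 0.06 e. On the methylene carbon, the charge on C9 at the transition state of the hydroxy member, -0.24 e, is more negative than that at the transition state of the methyl member, -0.20 e.

Where does each step end? By the calculation, the reaction energy in electronic energy between the minima at the two ends of the path at ωB97M-V/def2-TZVP//B3LYP-D3(BJ)/def2-SVP in the gas phase for the methyl member, 5.4 kcal/mol, is lower than that for the hydroxy member, 13.5 kcal/mol.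

Which charge goes along with the barrier in this pair?

In this pair the lower barrier in electronic energy above the minimum at the reactant end of the path at ωB97M-V/def2-TZVP//B3LYP-D3(BJ)/def2-SVP in the gas phase goes with the more negative charge on C9 at the transition state.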